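`CCO/[C:9]([C:8](CC)=[O:6])=[C:3](\C)[O:1][C:4](C)=O>>CCO/[C:9](=[C:8](\CC)[O:6][C:4](C)=O)[C:3](C)=[O:1]`

`CC[C:8](=[O:6])/[C:9](C(F)F)=[C:3](/C)[O:1][C:4](C)=O>>CC/[C:8]([O:6][C:4](C)=O)=[C:9](\C(F)F)[C:3](C)=[O:1]`

Taken from left to right as drawn, the one reaction is a 1,5-shift of an acyl group between the two oxygens of an enol ester of a 1,3-dicarbonyl compound and so is the other.

Both reactions have the same five-atom chain, O1, C3, C9, C8 and O6, with a methyl group on C3, an ethyl group on C8 and an acyl group whose carbon is C4. On the left-hand side of the ethoxy member and of the difluoromethyl member stands an enol ester: C4 sits on O1, C3 carries that ester oxygen, and C8 is a ketone carbon with O6 as its carbonyl oxygen. On the right-hand side the two ends have swapped roles: C4 sits on O6, C8 carries the ester oxygen, and C3 is the ketone carbon with O1 as its carbonyl oxygen. An ethyl ketone has given way to a methyl ketone. O6-C4 forms and O1-C4 breaks. C8-C9 rises to a double bond, C3-O1 rises to a double bond, O6-C8 drops to a single bond and C9-C3 drops to a single bond. One group differs: the ethoxy member has an ethoxy group on C9, joined through its oxygen, and the difluoromethyl member has a difluoromethyl group on C9, joined through its carbon. The group stands on C9 on each side, and C9 is an atom whose bonds change, the carbon shared by C8-C9 and C9-C3. O1 and O6 are each one carbon away from C9.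

The four numbers rest on the structures optimised at B3LYP-D3(BJ)/def2-SVP; one definition serves both members: right-hand side less left-hand side, taken between the reactant and the product, each at its lowest located minimum; neither the kind of energy nor the medium changes: each number is an electronic reaction energy in the gas phase; which member has the lower, that is the more negative, reaction energy is said only for differences above 1.0 kcal/mol. The ethoxy member's reaction energy at B3LYP/def2-SVP amounts to 2.3 kcal/mol, the difluoromethyl member's to 1.2 kcal/mol; the difluoromethyl member's reaction energy is the lower of the two, by 1.1 kcal/mol. The ethoxy member has a reaction energy of 0.1 kcal/mol at B3LYP-D3(BJ)/def2-SVP, the difluoromethyl member one of 0.3 kcal/mol; the two differ by 0.2 kcal/mol: too close to call. Run the difluoromethyl member's reaction forwards and the ethoxy member's backwards, on paper: the energy of that exchange is the difluoromethyl member's reaction energy less the ethoxy member's. As the level changes, the ethoxy member's reaction energy shifts by -2.2 kcal/mol, the difluoromethyl member's by -0.9 kcal/mol; with its sign, the difference is -1.1 kcal/mol before and +0.2 kcal/mol after the change, 1.3 kcal/mol apart. From 235 reactions of this class 311 pairs were formed and counted: 0.3 kcal/mol is the median size of a difference's change, 0.6 kcal/mol that of a reaction energy's shift; in eight pairs out of ten the change is 1.0 kcal/mol or less; for the 104 pairs that can be ranked at B3LYP/def2-SVP, the ranking at B3LYP-D3(BJ)/def2-SVP is the same in 61, reversed in 2 and too close to call in 41; this pair was itself counted. For a pair of the class that was not counted, estimate the difference at B3LYP-D3(BJ)/def2-SVP by the one at B3LYP/def2-SVP; eight times out of ten the two lie within 1.0 kcal/mol; of the 104 ranked pairs the ranking survives in 61; single reaction energies are shifted at least twice as much, 0.6 kcal/mol against 0.3 kcal/mol in the median; agreement between the two settings is counted; the accuracy of either level is a separate matter. In this pair the difference changes by 1.3 kcal/mol, outside the rule's 1.0 kcal/mol; the difluoromethyl member lies lower at B3LYP/def2-SVP, while at B3LYP-D3(BJ)/def2-SVP no lower member can be named.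

How often such an estimate holds was counted on some computed cases of the class; for further cases it may hold less often.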